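`C/[CH:9]=[N+:3](/C)[O-:1].C1[CH:2]=[CH:5]1>>C[C@H:9]1[N:3](C)[O:1][C@H:5]2C[C@@H:2]12`

`CC(C)(C)/[CH:9]=[N+:3](/C)[O-:1].C1[CH:2]=[CH:5]1>>CC(C)(C)[C@@H:9]1[N:3](C)[O:1][C@@H:5]2C[C@H:2]12`

Read from left to right, both reactions drawn here are of one class: each is a 1,3-dipolar cycloaddition of a nitrone to an alkene.

Both reactions use one alkene, cyclopropene: a three-membered ring with a double bond between C2 and C5, and a methylene carbon bonded to both. Both also use a nitrone with one core, the three atoms C9, N3 and O1. C9 is double-bonded to N3, N3 carries a methyl group and a formal positive charge, and O1 carries a formal negative charge. In the methyl member and the tert-butyl member alike, two bonds form: C9-C2 and O1-C5. No bond is drawn as breaking. C9-N3 drops to a single bond, and C2-C5 drops to a single bond. One group is changed. C9 bears a hydrogen and a methyl group in the methyl member, and a hydrogen and a tert-butyl group in the tert-butyl member. That group stands directly on C9, an atom that gains a bond. Each product is neutral and has two rings: a five-membered ring of O1, N3, C9, C2 and C5, fused along C2-C5 to the three-membered ring that came in with the cyclopropene.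

Electronic energy and the level B3LYP-D3(BJ)/def2-SVP hold for every barrier here; both media are asked on one set of geometries, optimised in the gas phase; a barrier means, for both members, the height above the separated molecules; a gap is called only where it is larger than 1.0 kcal/mol. Each member's transition state is the exo one; the endo paths are not compared here.

For the methyl member the barrier in the gas phase is 4.3 kcal/mol, for the tert-butyl member it is 9.4 kcal/mol; the gap is 5.1 kcal/mol, and the lower barrier is the methyl member's.

In a conductor-like polarizable continuum model of acetonitrile the barrier is 6.7 kcal/mol for the methyl member and 11.3 kcal/mol for the tert-butyl member; between the two lies a gap of 4.6 kcal/mol, the methyl member being the lower.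

The methyl member's barrier moves by +2.4 kcal/mol from the gas phase to the conductor-like model of acetonitrile, the tert-butyl member's by +1.9 kcal/mol; the tert-butyl member's barrier less the methyl member's makes a gap of +5.1 kcal/mol before the change and of +4.6 kcal/mol after, a move of 0.5 kcal/mol.

For the 161 pairs counted in this class, which 208 reactions make up, a single barrier moves by a median of 2.9 kcal/mol, the gap of a pair by a median of 0.4 kcal/mol, signs left aside; eight of ten gaps keep within 1.0 kcal/mol; of the 97 pairs whose gap is called in the gas phase, the order is kept in the conductor-like model of acetonitrile by 78, turned round by 2 and too close to call for 17; this pair is among those counted.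

As for a further pair of this class, the estimate of the gap in the conductor-like model of acetonitrile is the gap in the gas phase, to within 1.0 kcal/mol in eight cases of ten; a barrier by itself moves by 2.9 kcal/mol in the median, at least twice as far as a gap (0.4 kcal/mol); these numbers are on the change of medium alone, not on how true the continuum model is.

This pair's own move of the gap, 0.5 kcal/mol, lies within the 1.0 kcal/mol of eight in ten; the methyl member has the lower barrier in the gas phase and in the conductor-like model of acetonitrile alike: the order holds.

How often such an estimate holds was counted on some computed cases of the class; for further cases it may hold less often.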